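Let me look at what sits where before I think about anything else. Here is one member as drawn: `O=[N+]([O-])c1ccc([N:7]=[N+:1]=[N-:3])cc1.C[Se][CH:5]=[CH2:4]>>C[Se][C@H:5]1[N:3]=[N:1][N:7](c2ccc([N+](=O)[O-])cc2)[CH2:4]1`. On the left stand an aryl azide and the alkene `[CH2:4]=[CH:5][Se]C`. The azide is a chain of three nitrogens: N7, N1 and N3. N7 is the end that carries the aryl ring. N3 is the bare end. N1 sits in the middle. The alkene has two carbons. C5 carries one hydrogen and the selenium with its methyl group. C4 is the methylene end. The alkene is the same molecule in all five members.

Now the bonds. N7-C4 forms. N3-C5 forms. Both are new bonds in the same step. The two ends of the azide join the two carbons of the alkene, so a ring of five atoms closes: N7, N1, N3, C5 and C4. C4-C5 drops to a single bond. N7-N1 drops to a single bond. In the product, C5 is bonded to selenium, N3, C4 and its hydrogen. N7 is bonded to N1, C4 and the aryl ring. I commit to this picture for the whole series.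

What differs is the group on N7, and I read that off each azide. N7 is bonded directly to a ring carbon. Whatever the ring carries stands at least one carbon away from that point. In `[N-:3]=[N+:1]=[N:7]c1ccc([N+](=O)[O-])cc1`, the 4-nitrophenyl member, the nitro group stands on the ring carbon opposite the one bonded to N7. In `[N-:3]=[N+:1]=[N:7]c1ccccc1Cl`, the 2-chlorophenyl member, chlorine stands on the ring carbon right next to that one. In `[N-:3]=[N+:1]=[N:7]c1cccc(Cl)c1`, the 3-chlorophenyl member, chlorine stands two carbons round. In `N#Cc1cccc([N:7]=[N+:1]=[N-:3])c1`, the 3-cyanophenyl member, a cyano group takes that same place. In `[N-:3]=[N+:1]=[N:7]c1c(F)c(F)c(F)c(F)c1F`, the pentafluorophenyl member, fluorine stands on every ring carbon except the one bonded to N7.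

I sort them by place. The 2-chlorophenyl and pentafluorophenyl members both have a halogen right beside the ring carbon bonded to N7. The 3-chlorophenyl and 3-cyanophenyl members each have one group two carbons round. The 4-nitrophenyl member stands alone, with its group opposite.

Before any number, I take the forecast made from these structures alone. The forecaster reasoned that the barrier would depend mainly on how easily the azide would accept electron density from the alkene. The forecaster argued that a stronger pull from the ring on N7 would give a lower barrier. The forecaster expected the lowest barrier for the 4-nitrophenyl member because its nitro group would pull through conjugation with N7. The pentafluorophenyl member should come second on the combined inductive pull of its fluorines. The 3-cyanophenyl member should sit in the middle because a cyano group in that place would act mainly inductively. The forecaster judged that chlorine would pull only mildly. The 3-chlorophenyl member should then come fourth. The forecaster expected the highest barrier for the 2-chlorophenyl member because a chlorine beside N7 would get in the way of the forming bond and twist the ring.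

That is a complete ranking, and I can put it to the test now. I need energies for that. The setting, unless another is named: electronic energy, ωB97M-V/def2-TZVP//B3LYP-D3(BJ)/def2-SVP, the gas phase, with a barrier measured from the separated molecules. The blind forecast that the barriers would rise in the order the 4-nitrophenyl member, the pentafluorophenyl member, the 3-cyanophenyl member, the 3-chlorophenyl member and the 2-chlorophenyl member does not hold: in rising order of the barrier in electronic energy above the separated molecules at ωB97M-V/def2-TZVP//B3LYP-D3(BJ)/def2-SVP in the gas phase: the 2-chlorophenyl member, 18.9 kcal/mol, and the pentafluorophenyl member, 19.2 kcal/mol, about the same; the 4-nitrophenyl member, 20.7 kcal/mol, and the 3-cyanophenyl member, 20.9 kcal/mol, and the 3-chlorophenyl member, 21.0 kcal/mol, about the same. The calculation leaves me a range of 2.1 kcal/mol between the lowest and the highest value of the barrier in electronic energy above the separated molecules at ωB97M-V/def2-TZVP//B3LYP-D3(BJ)/def2-SVP in the gas phase in the series.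

I take one other quantity at a time. I start with the energy of the whole reaction. Does the reaction energy go along with the barrier? In the calculation, in rising order of the reaction energy in electronic energy between the separate, relaxed molecules of the two sides at ωB97M-V/def2-TZVP//B3LYP-D3(BJ)/def2-SVP in the gas phase: the 3-chlorophenyl member, -31.5 kcal/mol, and the 3-cyanophenyl member, -31.4 kcal/mol, and the 4-nitrophenyl member, -31.2 kcal/mol, and the 2-chlorophenyl member, -30.7 kcal/mol, and the pentafluorophenyl member, -30.6 kcal/mol, about the same. I set that order beside the barriers and move on.

Now the geometry at the saddle point. I want the two distances that belong to the new bonds, N7-C4 and N3-C5. I go through the rings in the order I drew them. The optimised structure has N7-C4 at 2.13 Å and N3-C5 at 2.16 Å at the transition state of the 4-nitrophenyl member. Now the chlorine right beside the ring carbon. N3-C5 at the transition state of the 2-chlorophenyl member, 2.14 Å, is longer than N7-C4, 2.10 Å. Now the chlorine two carbons round. N3-C5 at the transition state of the 3-chlorophenyl member, 2.16 Å, is longer than N7-C4, 2.12 Å. The cyano group stands in that same place. N7-C4 at the transition state of the 3-cyanophenyl member, 2.12 Å, is shorter than N3-C5, 2.16 Å. That leaves the ring full of fluorine. N3-C5 at the transition state of the pentafluorophenyl member, 2.15 Å, is longer than N7-C4, 2.11 Å.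

Distances give me geometry. I also want to know how far each new bond has come, and for that I fix my measure: by bond order is meant the Wiberg bond order in the IAO basis, at B3LYP-D3(BJ)/def2-SVP. The transition state is early in all five members. I go through the rings once more, in the same order, and I look at the two new bonds of each. N7-C4 has covered 35% of the way to its product bond order at the transition state of the 4-nitrophenyl member, and N3-C5 has covered 35% of the way to its product bond order. Next ring. N7-C4 has covered 37% of the way to its product bond order at the transition state of the 2-chlorophenyl member, and N3-C5 has covered 37% of the way to its product bond order. At the transition state of the 2-chlorophenyl member, N3-C5 and N7-C4 are about equally far along. Next ring. N7-C4 has covered 36% of the way to its product bond order at the transition state of the 3-chlorophenyl member, and N3-C5 has covered 35% of the way to its product bond order. At the transition state of the 3-chlorophenyl member, N7-C4 and N3-C5 are about equally far along. Two rings remain. N7-C4 has covered 35% of the way to its product bond order at the transition state of the 3-cyanophenyl member, and N3-C5 has covered 35% of the way to its product bond order. N7-C4 has covered 35% of the way to its product bond order at the transition state of the pentafluorophenyl member, and N3-C5 has covered 36% of the way to its product bond order.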